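Which bonds are made and broken in the step `C[S@:6](=[O:7])[C:3]1(CC#N)CCCC[CH2:4]1>>C[S:6][OH:7].N#CC[C:3]1=[CH:4]CCCC1`, and what barrier does the calculation give for it?

The step drawn here, read from left to right, is a sulfoxide syn elimination.

H4-O7 forms, H4-C4 breaks and C3-S6 breaks in the same step, and C4-C3 rises to a double bond. The reactant `C[S@:6](=[O:7])[C:3]1(CC#N)CCCC[CH2:4]1` is built on a cyclohexane ring. C3 is a ring carbon with no hydrogen: it carries the sulfur S6, a cyanomethyl group and two ring neighbours, one of them C4. S6 is a stereocentre as drawn and bears a methyl group and the oxygen O7, which is drawn doubly bonded to it. C4 is a ring methylene carbon, and H4 is one of its two hydrogens. Two molecules result. The alkene `N#CC[C:3]1=[CH:4]CCCC1` is a cyclohexene in which C3 now bears the cyanomethyl group and C4 bears one hydrogen. The other product, `C[S:6][OH:7]`, is methanesulfenic acid: S6 has its methyl group and a single bond to O7, and O7 now bears the former H4.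

Gas phase, electronic energies, barriers from the reactant at its lowest located minimum; the geometries come from B3LYP-D3(BJ)/def2-SVP. The barrier of this step: 24.9 kcal/mol at B3LYP/def2-SVP; 26.4 kcal/mol at B3LYP-D3(BJ)/def2-SVP; the move, +1.5 kcal/mol. The median move among 121 steps of its class computed alike is +1.0 kcal/mol; between +0.1 kcal/mol and +2.1 kcal/mol fall eight of ten moves: this step lies inside that span. In size the class's median move, +1.0 kcal/mol, stays under the allowance, so the allowance matters more; take what B3LYP/def2-SVP gives for the barrier of a next step computed alike, add the class's median, and the result estimates the B3LYP-D3(BJ)/def2-SVP barrier within an allowance of 1.1 kcal/mol: eight of ten or more of the counted steps lay inside. Taken as it is, this step's barrier at B3LYP/def2-SVP misses the one at B3LYP-D3(BJ)/def2-SVP by 1.5 kcal/mol; once the median is added the distance is 0.5 kcal/mol (the sum: 25.9 kcal/mol): within the allowance. The 121 steps counted do not include this step. This step's barrier is better taken from ωB97M-V/def2-TZVP, which on the same geometries gives 38.1 kcal/mol.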